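Start with the drawing, and with what hangs on the reacting atoms: `C/[N:2]=[N+:9](\C)[N-:8]C(=O)C(F)(F)F.CC(=O)O[CH:5]=[CH2:7]>>CC(=O)O[C@@H:5]1[N:2](C)[N:9](C)[N:8](C(=O)C(F)(F)F)[CH2:7]1`. Take the left-hand molecule. What do you find on its three nitrogens? N2 carries a methyl group and stands in a double bond to N9. N9, the middle nitrogen, carries a second methyl group and the formal positive charge. N8, at the other end of the chain, carries the formal negative charge and a trifluoroacetyl group: the carbonyl carbon of that group is bonded directly to N8, and the trifluoromethyl group sits on that carbonyl carbon. Now the other molecule. Its two alkene carbons are C5 and C7. What does each one bear? C5 bears one hydrogen and the oxygen of an acetate ester group, which puts the ester oxygen directly on a reacting atom. C7 is a plain methylene end, with two hydrogens and no other group.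

The step drawn here, read from left to right, is a 1,3-dipolar cycloaddition of an azimine to an alkene.

Which atoms of the one partner meet which atoms of the other? Follow the labels through to the product. N2-C5 forms and N8-C7 forms, two new bonds in the same step, each joining an end of the azimine chain to a carbon of the alkene. And the two double bonds? N2-N9 drops to a single bond, and C5-C7 drops to a single bond. Nothing leaves: every atom of the two molecules is present in the product. The product holds a five-membered ring of three adjacent nitrogens and two adjacent carbons.

Where do the groups stand in that ring? The methyl groups stay on N2 and N9, the trifluoroacetyl group stays on N8, and the ester oxygen stays on C5, which is now a ring carbon with one hydrogen and a stereocentre as drawn. C7 is the ring methylene, bonded to N8. N9 stands between N2 and N8. And the formal charges? The plus on N9 and the minus on N8 are gone in the product as drawn, where all three nitrogens are neutral.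

Energies are electronic, at B3LYP-D3(BJ)/def2-SVP in the gas phase, counted from the complex of the two partners; how far a bond has come means the share made of its change in Wiberg bond order between the path's two ends. The transition state computed for this step is the endo one. 18.8 kcal/mol is the barrier, -25.5 kcal/mol the reaction energy. The saddle point has N2-C5 at 2.11 Å (bond order 0.40) and N8-C7 at 2.03 Å (bond order 0.42). The 45 steps of its class, computed alike, have a median of 39% for how far the two forming bonds have come at the saddle point, and eight of ten lie between 35% and 41%; here it is 40% on the mean: this step lies at the upper edge of that span, within a point of its end. Cut in two at their median reaction energy, -26.9 kcal/mol, these steps part so: the more downhill half has its saddle points at a median of 38%, the other half at 40%: in this class the bonds have come less far at the saddle points of the more downhill steps; this step is of the less downhill half. Three classes, computed alike and ordered by their median reaction energies, each with that median and, behind it, the median of how far the bonds have come at its saddle points: a 1,3-dipolar cycloaddition of a nitrile ylide to an alkene, 166 steps: -61.9 kcal/mol, 23%; this step's class, 45 steps: -26.9 kcal/mol, 39%; an ester pyrolysis (syn elimination of an acid from a carboxylic or carbonic ester), 54 steps: +9.6 kcal/mol, 53%. Eight of ten or more of the steps of this step's class keep within 4 points of its median; allow for as much on a next step of the class; less far the more downhill that next step is. On the same geometries the more reliable ωB97M-V/def2-TZVP gives this step a barrier of 26.5 kcal/mol. At ωB97M-V/def2-TZVP the median reaction energy for the 1,3-dipolar cycloaddition of a nitrile ylide to an alkene would be about -70 kcal/mol in place of -61.9 kcal/mol.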